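I start with what is drawn. Here is the cyclopropyl member: `C/[N:8]=[N+:4](\C)[N-:6]C1CC1.N#C[C:7]#[C:5]C#N>>C[N:8]1[N:4](C)[N:6](C2CC2)[C:5](C#N)=[C:7]1C#N`. N6 carries the cyclopropyl ring. N8 and N4 each carry a methyl group. C5 and C7 each carry a cyano group, and a triple bond joins them. The methyl member starts from `C/[N:8]=[N+:4](\C)[N-:6]C` and the same partner, `N#C[C:7]#[C:5]C#N`. The one change is on N6, where a methyl group replaces the ring. N6 is an atom that gains a bond. N6-C5 forms, N8-C7 forms, and a ring of five atoms closes.

What should the swap do? The forecaster reasoned that the ring would donate electrons to N6 better than a methyl group would. It reasoned that N6 should then be a better nucleophile toward C5. The forecaster expected the larger ring to sit close to the incoming carbon at some cost. It expected part of the ring's conjugation with N6 to be lost on the way to the transition state. It judged that these effects would pull in opposite directions. The forecaster concluded that the two barriers would come out about the same.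

Unless something else is named, barriers are counted from the separated molecules and given in electronic energy, in the gas phase, at ωB97M-V/def2-TZVP//B3LYP-D3(BJ)/def2-SVP. On the two barriers, the blind forecast that the two barriers would come out about the same does not hold: the barrier in electronic energy above the separated molecules at ωB97M-V/def2-TZVP//B3LYP-D3(BJ)/def2-SVP in the gas phase for the methyl member, 6.6 kcal/mol, is higher than that for the cyclopropyl member, 3.4 kcal/mol. The blind forecast of 0.5 kcal/mol for the gap between the two barriers in electronic energy above the separated molecules at ωB97M-V/def2-TZVP//B3LYP-D3(BJ)/def2-SVP in the gas phase came out 2.7 kcal/mol too small. In the calculation, the barrier in electronic energy above the separated molecules at ωB97M-V/def2-TZVP//B3LYP-D3(BJ)/def2-SVP in the gas phase of the cyclopropyl member lies 3.2 kcal/mol below that of the methyl member. The barrier in electronic energy above the separated molecules at B3LYP-D3(BJ)/def2-SVP in the gas phase for the methyl member, 3.8 kcal/mol, is higher than that for the cyclopropyl member, 0.0 kcal/mol.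

Now I open the two transition states and take one bond at a time. By bond order is meant the Wiberg bond order in the IAO basis, by charge the IAO charge, at B3LYP-D3(BJ)/def2-SVP. The swapped group stands on N6. The next bond to ask about is N6-C5. N6-C5 at the transition state of the cyclopropyl member, 2.39 Å, is longer than that bond at the transition state of the methyl member, 2.19 Å. Then I look at N8-C7, the bond on the other terminal nitrogen. N8-C7 at the transition state of the methyl member, 2.08 Å, is longer than that bond at the transition state of the cyclopropyl member, 1.94 Å.

I stay inside each member now. For the cyclopropyl member, N8-C7 at the transition state of the cyclopropyl member, 1.94 Å, is shorter than N6-C5, 2.39 Å. I note how its two bonds stand. At the transition state of the cyclopropyl member, N6-C5 is less advanced than N8-C7. For the methyl member, N8-C7 at the transition state of the methyl member, 2.08 Å, is shorter than N6-C5, 2.19 Å. Where on the path do these saddle points sit? The transition state is early in both members.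

Charges next. The two members are about the same in the charge on N8, the charge on N6 and the charge on C7, all at the transition state. C5 remains to be checked, the carbon that meets N6: the charge on C5 at the transition state of the cyclopropyl member, -0.10 e, is more negative than that at the transition state of the methyl member, -0.07 e.

Where does each step end? The reaction energy in electronic energy between the separate, relaxed molecules of the two sides at ωB97M-V/def2-TZVP//B3LYP-D3(BJ)/def2-SVP in the gas phase for the methyl member, -59.1 kcal/mol, is higher than that for the cyclopropyl member, -62.0 kcal/mol.

One question is left. Does the N8-C7 distance at the transition state go along with the barrier in this pair?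

In this pair the lower barrier in electronic energy above the separated molecules at ωB97M-V/def2-TZVP//B3LYP-D3(BJ)/def2-SVP in the gas phase goes with the shorter N8-C7 distance at the transition state.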